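How close can a forecast made from the structures alone come to the barrier and the transition state of this step?

Let us begin with what the forecaster could see, and what not. It could see the structures and the bonds that change, and it could see no number from the calculation. You have the same view of the step as drawn: `OC/[CH:6]=[CH:9]/[CH:5]=[CH:8]/COC[CH:1]=[CH2:3]>>OC[C@@H:6]1[CH2:3][C@H:1]2COC[C@@H:8]2[CH:5]=[CH:9]1`. As drawn, from left to right, this step is an intramolecular Diels-Alder reaction.

Read the open chain along its labels. C6 carries a hydroxymethyl group and is double-bonded to C9. C9 is joined to C5, and C5 is double-bonded to C8. From C8 a link of three atoms, a methylene, the ether oxygen and a second methylene, runs to C1, and C1 is double-bonded to the terminal carbon C3. Two bonds form, C8-C1 and C6-C3. C1-C3 drops to a single bond, C9-C6 and C8-C5 drop to single bonds, and C5-C9 rises to a double bond. The product as drawn has a six-membered ring of carbon atoms fused to a five-membered ring that holds the oxygen. The transition state in question has a trans ring fusion.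

Now follow the forecaster. It reasoned that nothing activated the C1-C3 double bond and that the diene bore only an alkyl-type hydroxymethyl group. The forecaster expected an unpolarized thermal barrier, softened only by the advantage of the tether. It thought the short tether would also make the approach harder. It judged the trans ring fusion to be the harder of the two fusions to reach. The forecaster concluded with a single figure for the free energy barrier.

For the lengths, the forecaster reasoned that the tether would pull C8 and C1 together. It expected C8-C1 to be the shorter of the two forming bonds. It thought C6-C3 would be the longer and that the hydroxymethyl group on C6 would add mild hindrance there. It guessed a figure for each of the two lengths. The forecaster concluded that both bonds would still be incomplete and that the geometry would sit roughly midway along the path. It concluded that the transition state would be central.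

Let us turn to the height of the climb. The level is ωB97M-V/def2-TZVP//B3LYP-D3(BJ)/def2-SVP in the gas phase, the energies are given in free energy (harmonic, 1 atm) and a barrier is counted from the reactant at its lowest located minimum, unless something else is named. For this step the calculation gives a 30.3 kcal/mol barrier above the reactant at its lowest located minimum, in free energy (harmonic, 1 atm) at ωB97M-V/def2-TZVP//B3LYP-D3(BJ)/def2-SVP in the gas phase. The blind forecast of 30.0 kcal/mol for the barrier in free energy (harmonic, 1 atm) above the reactant at its lowest located minimum at ωB97M-V/def2-TZVP//B3LYP-D3(BJ)/def2-SVP in the gas phase lies 0.3 kcal/mol under the calculated value and counts as a hit.

The step as a whole comes out with a reaction energy that comes to -28.1 kcal/mol between the reactant and the product, each at its lowest located minimum, in free energy (harmonic, 1 atm) at ωB97M-V/def2-TZVP//B3LYP-D3(BJ)/def2-SVP in the gas phase. The path has a single stage, and its transition state has a single imaginary frequency of 449i cm-1.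

The two new bonds are next. For C8-C1, the calculation has a C8-C1 distance of 1.53 Å at the product end of the path and a C8-C1 distance of 2.17 Å at the transition state. The forecast of 2.20 Å for C8-C1 is 0.03 Å longer than the calculated value and counts as a hit. C6-C3 comes with a C6-C3 distance of 1.55 Å at the product end of the path and a C6-C3 distance of 2.31 Å at the transition state. The forecast of 2.33 Å for C6-C3 is 0.02 Å longer than the calculated value and counts as a hit. Side by side, C6-C3 at the transition state, 2.31 Å, is longer than C8-C1, 2.17 Å.

That leaves the look of the transition state. The bond orders are of Wiberg's kind, in the IAO basis and the charges are IAO charges, at B3LYP-D3(BJ)/def2-SVP. In the forming pair, the computed structure has a C8-C1 bond order of 0.35 at the transition state and a C6-C3 bond order of 0.34. Within the diene it has a C5-C9 bond order of 1.38 and a C8-C5 bond order of 1.47. Two further bonds stand at a C9-C6 bond order of 1.49 and a C1-C3 bond order of 1.52. On a common scale, C8-C1 stands at 36% of its change in bond order, and C6-C3 stands at 35% of its change in bond order. The two forming bonds have made 36% of their change in bond order on average, and C8-C1 and C6-C3 are about equally far along at the transition state. The blind forecast that the transition state would be central does not hold: this is an early transition state.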